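`C[C:1](C)=[S+:3][O-:5].COC(=O)[C:2](SC)=[CH2:6]`

What sits on the reacting atoms? C1 of `C[C:1](C)=[S+:3][O-:5]` carries two methyl groups and a double bond to S3, and S3 bears O5, with a formal plus charge on S3 and a formal minus charge on O5. C2 of `[CH2:6]=[C:2](SC)C(=O)OC` carries an ester group and a methylthio group, and its double bond runs to the methylene end C6. The whole step is drawn as `C[C:1](C)=[S+:3][O-:5].COC(=O)[C:2](SC)=[CH2:6]>>COC(=O)[C@:2]1(SC)[C:1](C)(C)[S:3][O:5][CH2:6]1`.

Which bonds change? Two bonds form, C1-C2 and O5-C6. C1-S3 and C2-C6 each drop to a single bond. The product holds a five-membered ring of C1, C2, C6, O5 and S3.

The step drawn here, read from left to right, is a 1,3-dipolar cycloaddition of a sulfine (a thiocarbonyl oxide) to an alkene.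

What might one foresee from these structures alone? The forecaster reasoned that C1-C2 would join two carbons that both become quaternary. It expected that link to raise the barrier. It also expected a further cost from the ester losing its conjugation with the alkene. For the product side, the forecaster reasoned that trading a pi bond and a somewhat stabilised sulfine for two sigma bonds would release energy. It expected the weak sulfur-oxygen single bond of the ring and the two adjacent quaternary centres to take part of that gain back. The forecaster still expected the step to run downhill overall.

How high is the saddle point? Energies are given in electronic energy at ωB97M-V/def2-TZVP//B3LYP-D3(BJ)/def2-SVP in the gas phase, unless something else is named, and a barrier is counted from the separated molecules. The calculation finds a 19.0 kcal/mol barrier in electronic energy above the separated molecules at ωB97M-V/def2-TZVP//B3LYP-D3(BJ)/def2-SVP in the gas phase. The blind forecast of 23.0 kcal/mol for the barrier in electronic energy above the separated molecules at ωB97M-V/def2-TZVP//B3LYP-D3(BJ)/def2-SVP in the gas phase came out 4.0 kcal/mol too high.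

Does the method move this number? With the saddle point and the minima on both sides kept as optimised at B3LYP-D3(BJ)/def2-SVP, the barrier in electronic energy above the separated molecules in the gas phase comes to 4.9 kcal/mol at B3LYP-D3(BJ)/def2-SVP, 18.1 kcal/mol at M06-2X/def2-TZVP, 14.9 kcal/mol at PBE0-D3(BJ)/def2-TZVP, 15.6 kcal/mol at ωB97X-D/6-311+G(d,p) and 19.0 kcal/mol at ωB97M-V/def2-TZVP. The distance from the geometry's own level can be stated for three of these methods. In electronic energy in the gas phase, the change from B3LYP-D3(BJ)/def2-SVP to M06-2X/def2-TZVP//B3LYP-D3(BJ)/def2-SVP raises the barrier, counted from the separated molecules, by 13.2 kcal/mol. Next, in electronic energy in the gas phase, the change from B3LYP-D3(BJ)/def2-SVP to PBE0-D3(BJ)/def2-TZVP//B3LYP-D3(BJ)/def2-SVP raises the barrier, counted from the separated molecules, by 10.0 kcal/mol. The third comparison reads alike: in electronic energy in the gas phase, the change from B3LYP-D3(BJ)/def2-SVP to ωB97X-D/6-311+G(d,p)//B3LYP-D3(BJ)/def2-SVP raises the barrier, counted from the separated molecules, by 10.7 kcal/mol.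

What does a surrounding continuum do to the barrier? Four models stand on record, two for each of two solvents. Going from the gas phase to a conductor-like polarizable continuum model of acetonitrile at B3LYP-D3(BJ)/def2-SVP, in electronic energy, raises the barrier, counted from the separated molecules, by 3.7 kcal/mol. With the other model of that solvent, going from the gas phase to the SMD (solvation model based on density) continuum model of acetonitrile at B3LYP-D3(BJ)/def2-SVP, in electronic energy, raises the barrier, counted from the separated molecules, by 3.4 kcal/mol. The second solvent comes next: going from the gas phase to a conductor-like polarizable continuum model of toluene at B3LYP-D3(BJ)/def2-SVP, in electronic energy, raises the barrier, counted from the separated molecules, by 1.9 kcal/mol. Its other model completes the set: going from the gas phase to the SMD (solvation model based on density) continuum model of toluene at B3LYP-D3(BJ)/def2-SVP, in electronic energy, raises the barrier, counted from the separated molecules, by 2.4 kcal/mol.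

Where does the step lead? The path ends with a reaction energy in electronic energy between the minima at the two ends of the path at ωB97M-V/def2-TZVP//B3LYP-D3(BJ)/def2-SVP in the gas phase that comes to -16.2 kcal/mol. The geometry's own method gives a reaction energy in electronic energy between the minima at the two ends of the path at B3LYP-D3(BJ)/def2-SVP in the gas phase that comes to -19.0 kcal/mol. The step also shows a reaction energy in electronic energy between the separate, relaxed molecules of the two sides at ωB97M-V/def2-TZVP//B3LYP-D3(BJ)/def2-SVP in the gas phase that comes to -26.2 kcal/mol. The blind forecast of -25.0 kcal/mol for the reaction energy in electronic energy between the separate, relaxed molecules of the two sides at ωB97M-V/def2-TZVP//B3LYP-D3(BJ)/def2-SVP in the gas phase came out 1.2 kcal/mol too high, which counts as a hit.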